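Student: How close can a forecast made from the structures alone come to the calculation for this reaction?

Tutor: Start with what the forecaster could see, and what it could not. It had no energy, no length and no bond order in hand. It saw the drawn reaction, `CC(=O)O/[CH:5]=[CH:2]\[CH:8]=[CH2:6].FC(F)C[CH:4]=[O:9]>>CC(=O)O[C@@H:5]1[CH:2]=[CH:8][CH2:6][C@H:4](CC(F)F)[O:9]1`, along with the bonds that change and the level and medium of the calculation.

As drawn, from left to right, this step is a hetero-Diels-Alder reaction of a diene with a heterodienophile.

Partner A is `[CH2:6]=[CH:8]/[CH:2]=[CH:5]\OC(C)=O`, which bears C2, C5, C6 and C8, and partner B is `[O:9]=[CH:4]CC(F)F`, which bears C4 and O9.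

Read the drawing slowly. C5 carries the ester oxygen, and C6 is the methylene end of the diene. C4 is the aldehyde carbon, O9 is its oxygen, and C4 also carries the difluoroethyl chain. Two bonds form, C6-C4 and C5-O9, and the product holds a ring of six atoms. C8-C2 rises to a double bond, while C6-C8, C2-C5 and C4-O9 each drop to a single bond.

Now the forecaster's reasoning. The forecaster reasoned that the ester group on C5 would push electron density through the diene toward C6. It thought that the difluoromethyl group would make C4 more electrophilic. It expected C6 to attack C4 with O9 closing onto C5. The forecaster judged that the carbon-carbon bond would run far ahead of the carbon-oxygen bond. A fairly short C6-C4 distance and a long C5-O9 distance should therefore appear at the transition state. The forecaster pictured the carbon-oxygen bond as barely formed and the diene as only partly distorted, and it concluded that the transition state would be early. It expected a free-energy penalty for bringing two molecules together on top of the electronic barrier.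

Turn to the calculation and begin with the shape of the path. Along the path the bonds change in one stage, and the saddle point has a single imaginary frequency of 529i cm-1. C6-C4 makes up 57% of the stretching of the two forming bonds in the imaginary mode, and C5-O9 makes up 43% of the stretching of the two forming bonds in the imaginary mode.

Next, the geometry of that saddle point. The optimised structure has C6-C4 at 2.07 Å at the transition state. The forecast of 2.05 Å for C6-C4 proved 0.02 Å too short, which counts as a hit.

The carbon-oxygen contact comes out as C5-O9 at 2.05 Å. The forecast of 2.50 Å for C5-O9 proved 0.45 Å too long. For scale, the path ends with C6-C4 at 1.53 Å at the product end of the path and C5-O9 at 1.39 Å.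

How far have the bonds come? The charges are IAO charges and the bond orders are of Wiberg's kind, in the IAO basis, at B3LYP-D3(BJ)/def2-SVP. The two new bonds stand at a bond order of 0.46 for C6-C4 at the transition state and a bond order of 0.32 for C5-O9. Inside partner A, the chain from C5 to C6 shows a bond order of 1.45 for C8-C2, a bond order of 1.40 for C6-C8 and a bond order of 1.39 for C2-C5. The carbonyl of partner B shows a bond order of 1.44 for C4-O9. C6-C4 has covered 47% of the way to its product bond order, and C5-O9 has covered 32% of the way to its product bond order. The two forming bonds have made 39% of their change in bond order on average, with a synchronicity of 0.81 at the transition state. The blind forecast that the transition state would be early holds: the transition state is early.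

Now the energies. Unless something else is named, barriers are counted from the separated molecules and given in free energy (harmonic, 1 atm), in the gas phase, at ωB97M-V/def2-TZVP//B3LYP-D3(BJ)/def2-SVP.

Take the climb apart to see what each partner pays. The 28.6 kcal/mol of electronic energy to distort partner A, the 15.4 kcal/mol of electronic energy to distort partner B and the electronic interaction energy of -24.3 kcal/mol between them add up to the barrier of 19.7 kcal/mol in electronic energy above the separated molecules at B3LYP-D3(BJ)/def2-SVP in the gas phase. The electronic distortion energy of partner B at B3LYP-D3(BJ)/def2-SVP in the gas phase, 15.4 kcal/mol, is smaller than that of partner A, 28.6 kcal/mol.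

Two solvents can then be tried. The barrier, counted from the separated molecules, rises by 1.1 kcal/mol on the way from the gas phase into the SMD (solvation model based on density) continuum model of acetonitrile, at B3LYP-D3(BJ)/def2-SVP, in electronic energy. The barrier, counted from the separated molecules, moves by 0.8 kcal/mol on the way from the gas phase into the SMD (solvation model based on density) continuum model of toluene, at B3LYP-D3(BJ)/def2-SVP, in electronic energy: the two values count as about the same.

Back in free energy, the step as a whole comes out with a -12.6 kcal/mol reaction energy between the separate, relaxed molecules of the two sides, in free energy (harmonic, 1 atm) at ωB97M-V/def2-TZVP//B3LYP-D3(BJ)/def2-SVP in the gas phase.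

That leaves the height of the climb, your main question. One set of structures, the saddle point and the minima on both sides as optimised at B3LYP-D3(BJ)/def2-SVP, gives a barrier in free energy (harmonic, 1 atm) above the separated molecules in the gas phase of 35.4 kcal/mol at B3LYP-D3(BJ)/def2-SVP, 37.4 kcal/mol at M06-2X/6-31G(d), 41.3 kcal/mol at M06-2X/def2-TZVP, 42.7 kcal/mol at ωB97X-D/def2-TZVP and 40.8 kcal/mol at ωB97M-V/def2-TZVP. The blind forecast of 32.0 kcal/mol for the barrier in free energy (harmonic, 1 atm) above the separated molecules at ωB97M-V/def2-TZVP//B3LYP-D3(BJ)/def2-SVP in the gas phase proved 8.8 kcal/mol too low.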